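Let us begin at the reactant end of the path, before any bond has started to change. Here is the whole step as drawn: `CC(C)=[C:7]1[O:5][C:6](=O)[C@H:4]1C(=O)C(F)(F)F>>CC(C)=[C:7]=[O:5].O=C(C(F)(F)F)[CH:4]=[C:6]=O`. The step drawn here, read from left to right, is a [2+2] cycloreversion of a 4-alkylidene beta-lactone to two ketenes.

What do you see on the left? One molecule, and it holds a four-membered ring. Walk round that ring and you meet C7, O5, C6 and C4, and then you are back at C7. Now take these atoms one at a time. O5 is the ring oxygen, and it carries nothing beyond its two ring neighbours, C6 and C7. C6 is the carbonyl carbon of the lactone: beside its ring bonds it has a double bond to an oxygen outside the ring. C7 carries a double bond to a carbon outside the ring, and that carbon bears two methyl groups. And C4? It holds one hydrogen and a trifluoroacetyl group, a ketone carbonyl whose carbon bears the trifluoromethyl group. C4 is also the one stereocentre of the molecule.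

What stands on the right? Two molecules, `CC(C)=[C:7]=[O:5]` and `O=[C:6]=[CH:4]C(=O)C(F)(F)F`. The first is dimethylketene: it holds C7 with the carbon that bears the methyl groups, and O5 is now its oxygen. The second holds C4 and C6, with the hydrogen and the trifluoroacetyl group still on C4 and the carbonyl oxygen still on C6. On the right, C7 and C6 each stand between two double bonds, the mark of a ketene.

Which bonds have to change to get from left to right? Read them off the ring. C4-C7 breaks. C6-O5 breaks. These two ring bonds lie opposite each other, so the ring comes apart into two fragments of two ring atoms each. C4-C6 rises to a double bond. O5-C7 rises to a double bond. The double bonds outside the ring stand as drawn on both sides.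

A bond's progress is the share made of its change in Wiberg bond order from end to end of the path; the energies, electronic, in the gas phase, at B3LYP-D3(BJ)/def2-SVP, count from the minimum at the reactant end of the path. 49.8 kcal/mol up to the saddle point, +13.4 kcal/mol from end to end of the path. The saddle point has C4-C7 at 2.04 Å (bond order 0.40) and C6-O5 at 1.90 Å (bond order 0.35). The 53 steps of its class, computed alike, have a median of 57% for how far the two breaking bonds have come at the saddle point, and eight of ten lie between 54% and 62%; here it is 63% on the mean: this step lies at the upper edge of that span, within a point of its end. Up to a reaction energy of +24.5 kcal/mol, their median, these steps make up the less uphill half, with saddle points at a median of 60%; the other half at 56%: in this class the bonds have come further at the saddle points of the less uphill steps; this step is of the less uphill half. Its class beside two others computed alike, in the order of their median reaction energies; each gives that median and the median of how far the bonds have come at the saddle points: 33 steps of the kind a transfer of two hydrogens from a dihydroarene to an alkene, drawn as one step: -39.0 kcal/mol, 40%; 1,479 steps of the kind a 1,3-dipolar cycloaddition of a nitrile oxide to an alkene: -34.6 kcal/mol, 26%; this step's own class, 53 steps: +24.5 kcal/mol, 57%. Over the steps of this step's class the bond in C4-C7's place is the further along at the saddle point in 0 of every 100, the one in C6-O5's place in 98; in 2 the two are level or no call can be made; for this step no call can be made. Eight of ten or more of the steps of this step's class keep within 5 points of its median; allow for as much on a next step of the class. At ωB97M-V/def2-TZVP the median reaction energy for the transfer of two hydrogens from a dihydroarene to an alkene would be about -39 kcal/mol in place of -39.0 kcal/mol. At ωB97M-V/def2-TZVP the median reaction energy for the 1,3-dipolar cycloaddition of a nitrile oxide to an alkene would be about -45 kcal/mol in place of -34.6 kcal/mol.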